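The trifluoromethyl member: `C=C/[CH:6]=[N+:5](\C)[CH2-:4].C[C:1]#[C:9]C(F)(F)F>>C=C[C@@H:6]1[N:5](C)[CH2:4][C:9](C(F)(F)F)=[C:1]1C`
The methoxy member: `C=C/[CH:6]=[N+:5](\C)[CH2-:4].CO[C:9]#[C:1]C>>C=C[C@@H:6]1[N:5](C)[CH2:4][C:9](OC)=[C:1]1C`
Taken from left to right as drawn, the one reaction is a 1,3-dipolar cycloaddition of an azomethine ylide to an alkyne and so is the other.

Both left-hand sides carry the same ylide, `C=C/[CH:6]=[N+:5](/[CH2-:4])C`: C6 is doubly bonded to N5 and has a vinyl group on it, N5 holds a methyl group and the positive formal charge, and C4 is a methylene end with the negative formal charge. Its partner each time is an alkyne with the triple bond C1-C9 and a methyl group on C1: `C[C:1]#[C:9]C(F)(F)F` in the trifluoromethyl member, `C[C:1]#[C:9]OC` in the methoxy member. Each right-hand side is one neutral molecule, `C=C[C@H:6]1[C:1](C)=[C:9](C(F)(F)F)[CH2:4][N:5]1C` and `C=C[C@H:6]1[C:1](C)=[C:9](OC)[CH2:4][N:5]1C` respectively, with a five-membered ring running N5, C4, C9, C1, C6.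

New on the right, in both reactions: C6-C1 and C4-C9, two bonds absent on the left. Nothing breaks outright. C6-N5 drops to a single bond, C1-C9 drops to a double bond, and the formal charges on N5 and C4 are gone.

The one change from member to member is the group on C9: a trifluoromethyl group, bound through its carbon, in the trifluoromethyl member; a methoxy group, bound through its oxygen, in the methoxy member. On the left it sits on an alkyne carbon, on the right on the ring carbon joined to C4 and doubly bonded to C1. On both sides it stands directly on an atom whose bonds change.

Either member's reaction energy is a difference between the separate, relaxed molecules of the two sides: right-hand side less left-hand side; what is compared throughout is the electronic reaction energy in the gas phase; the structures of reactants and products were optimised once, at B3LYP-D3(BJ)/def2-SVP, and both levels use them; reaction energies are ranked with their signs, the more negative being the lower, and not ranked at 1.0 kcal/mol or less apart.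

The trifluoromethyl member has a reaction energy of -80.9 kcal/mol at M06-2X/def2-TZVP, the methoxy member one of -83.0 kcal/mol; the difference comes to 2.1 kcal/mol, and the lower value belongs to the methoxy member.

At ωB97M-V/def2-TZVP the trifluoromethyl member shows a reaction energy of -87.7 kcal/mol, the methoxy member one of -90.8 kcal/mol: the methoxy member is lower in reaction energy by 3.1 kcal/mol.

The difference, the methoxy member's reaction energy less the trifluoromethyl member's, is what a formal exchange would cost or give: the methoxy member's reaction forwards together with the trifluoromethyl member's backwards.

As the level changes, the trifluoromethyl member's reaction energy shifts by -6.8 kcal/mol, the methoxy member's by -7.8 kcal/mol; the difference was -2.1 kcal/mol and becomes -3.1 kcal/mol: a change of 1.0 kcal/mol.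

In this class, where 545 pairs of 374 reactions are counted, a reaction energy shifts by 5.4 kcal/mol in the median, a difference by 0.3 kcal/mol (sizes only); eight in ten differences change by 0.9 kcal/mol at most; of 467 pairs with a lower member at M06-2X/def2-TZVP, that member is still the lower at ωB97M-V/def2-TZVP in 461, the other one in none, and the call is too close in 6; this pair was itself counted.

If a further pair from the class is to be judged, take the difference as it stands at M06-2X/def2-TZVP and use that value at ωB97M-V/def2-TZVP: eight pairs out of ten stay within 0.9 kcal/mol; the lower member stays the lower in 461 of 467 pairs that can be ranked; single reaction energies are shifted at least twice as much, 5.4 kcal/mol against 0.3 kcal/mol in the median; the counts compare one setting with the other and give no verdict on either level.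

In this pair the difference changes by 1.0 kcal/mol, outside the rule's 0.9 kcal/mol; at M06-2X/def2-TZVP as at ωB97M-V/def2-TZVP, the lower reaction energy belongs to the methoxy member.

How often such an estimate holds was counted on some computed cases of the class; for further cases it may hold less often.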